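Reacting atoms and what sits on them, straight off the drawing: `Fc1ccc(-c2cn[c:1]([N:2]=[N+:7]=[N-:9])[n:6]c2)cc1>>Fc1ccc(-c2cn[c:1]3[n:2][n:7][n:9][n:6]3c2)cc1`. The step drawn here, read from left to right, is an azide-tetrazole ring closure.

The left side is one neutral molecule, a pyrimidine ring with an azide group on C1 and a para-fluorophenyl group on the ring carbon across from C1. N6 is a ring nitrogen bonded directly to C1, the carbon that bears the azide. The azide is a chain of three nitrogens: N2 on C1, then N7 with a formal plus charge, then N9 at the end with a formal minus charge. The right side is also one neutral molecule, with a tetrazole ring fused to the pyrimidine ring. The tetrazole ring is five-membered, with four nitrogens and one carbon, and it shares one edge with the six-membered ring. Both sides hold the same atoms, so the two molecules are isomers.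

One new bond stands on the product side: N6-N9 forms, joining the end nitrogen of the azide to the ring nitrogen next to C1. That bond closes the ring through C1, N2, N7, N9 and N6. No bond is drawn as broken. C1-N2, a single bond on the left, gains double-bond character on the right. The formal charges on N7 and N9 are gone from the product as drawn. N6 has two bonds on the left and carries a third on the right, and it now belongs to both rings, as C1 does.

In this class one molecule becomes another; the geometries, the harmonic frequencies and the energies all come from one level, B3LYP-D3(BJ)/def2-SVP in the gas phase; the two reaction energies told here are taken between the reactant and the product, each at its lowest located minimum, as the product side's energy less the reactant side's. This step's reaction energy: 6.3 kcal/mol in electronic energy, 7.2 kcal/mol with zero-point energy; the correction is +0.9 kcal/mol. Every vibration keeps some energy even at absolute zero, its zero-point energy; no molecule is gained or lost here, so the correction reflects stiffer or softer vibrations, not more or fewer of them. For the 14,077 computed steps of whatever class in which one molecule becomes another, the largest with 26 non-hydrogen atoms, the median of the corrections is 0.0 kcal/mol and four in five fall between -0.9 kcal/mol and +1.8 kcal/mol; where no class is known, nothing is added to the electronic reaction energy; keep a margin of 1.8 kcal/mol. Set apart as this class, 401 counted steps show a median correction of +1.0 kcal/mol, with +0.9 kcal/mol to +1.7 kcal/mol for four in five; the step told here stands at the lower end of that range. Knowing the class sharpens the estimate: add 1.0 kcal/mol to the electronic reaction energy of a further step to reach the one with zero-point energy, margin 0.7 kcal/mol (how far that range reaches from its median); what the margin covers is the correction's spread, not the error of a reaction energy. Here the rule by the count of molecules leaves 6.3 kcal/mol as it stands, and the calculation gives 7.2 kcal/mol: a gap of 0.9 kcal/mol, inside that rule's margin of 1.8 kcal/mol. With the class known, 6.3 kcal/mol plus 1.0 kcal/mol comes to 7.3 kcal/mol, which leaves 0.1 kcal/mol to the computed 7.2 kcal/mol, inside the class's margin of 0.7 kcal/mol; on this step the class's rule is the closer of the two.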